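`C/[C:3](=[N:6]\N)[C@@:8](C)(O)[NH2:7]`

Start with the ring. At the saddle point the reacting atoms C3, N6, C8 and N7 form a ring of four atoms, and every bond that changes lies in it.

I read the reactant, `C/[C:3](=[N:6]\N)[C@@:8](C)(O)[NH2:7]`. C3 carries a methyl group and is doubly bonded to N6. N6 carries an amino group. C3 is also joined to C8. C8 holds a methyl group, a hydroxyl group and the amino nitrogen N7.

Now the product, `C[C@@:3]1([NH2:7])[N:6](N)[C@@:8]1(C)O`. N7 sits on C3. N6 bridges C3 and C8. The drawn product therefore contains a three-membered ring of two carbons and one nitrogen.

I commit to the bookkeeping. C8-N7 breaks. C3-N7 forms. C8-N6 forms. C3-N6 drops to a single bond. The amino group leaves one carbon and lands on its neighbour, while the hydrazone nitrogen takes the vacated place on C8. Two bonds form, one breaks. All of it is one step.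

The saddle point and the minima on both sides of it were optimised at B3LYP-D3(BJ)/def2-SVP. The other two levels are single points on those same structures.

What do I want to know? How high is the barrier at the level of the geometries? What does each of the other two levels give for it? How large is each shift against the geometry's own level?

I need a convention before any energy: barriers are counted from the minimum at the reactant end of the path; unless something else is named they are given in electronic energy, in the gas phase, at B3LYP-D3(BJ)/def2-SVP.

Barriers now. For this migration and ring closure, the barrier in electronic energy above the minimum at the reactant end of the path in the gas phase, always with the saddle point and the minima on both sides as optimised at B3LYP-D3(BJ)/def2-SVP, comes to 75.7 kcal/mol at B3LYP-D3(BJ)/def2-SVP, 78.4 kcal/mol at M06-2X/def2-TZVP and 76.1 kcal/mol at ωB97M-V/def2-TZVP.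

Next the energy of the product side, level by level. The geometry's own level yields an 18.9 kcal/mol reaction energy in electronic energy between the minima at the two ends of the path at B3LYP-D3(BJ)/def2-SVP in the gas phase. The second level in my order returns an 18.0 kcal/mol reaction energy in electronic energy between the minima at the two ends of the path at M06-2X/def2-TZVP//B3LYP-D3(BJ)/def2-SVP in the gas phase. The third has an 18.6 kcal/mol reaction energy in electronic energy between the minima at the two ends of the path at ωB97M-V/def2-TZVP//B3LYP-D3(BJ)/def2-SVP in the gas phase.

Now the shifts of the barrier, in the same order of levels. Set against B3LYP-D3(BJ)/def2-SVP, M06-2X/def2-TZVP//B3LYP-D3(BJ)/def2-SVP raises the barrier, counted from the minimum at the reactant end of the path, by 2.7 kcal/mol, both in electronic energy in the gas phase. Set against B3LYP-D3(BJ)/def2-SVP, ωB97M-V/def2-TZVP//B3LYP-D3(BJ)/def2-SVP moves the barrier, counted from the minimum at the reactant end of the path, by 0.5 kcal/mol, which counts as about the same, both in electronic energy in the gas phase.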